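`O=c1o[cH:7][cH:6][cH:5][cH:2]1.C1CC1[CH:4]=[CH2:9]>>O=C1O[C@@H:7]2[CH:6]=[CH:5][C@H:2]1[C@@H:4](C1CC1)[CH2:9]2`

`O=c1o[cH:7][cH:6][cH:5][cH:2]1.CN(C)C(=O)[CH:4]=[CH2:9]>>CN(C)C(=O)[C@H:4]1[C@@H:2]2C(=O)O[C@@H:7]([CH:6]=[CH:5]2)[CH2:9]1`

Each of the two reactions drawn here, read from left to right, is a Diels-Alder reaction of a 2-pyrone with an alkene.

The cyclopropyl member and the dimethylcarbamoyl member start from the same pyrone, a six-membered ring holding one ring oxygen and a ring carbonyl group. From the carbonyl carbon the ring runs through C2, C5, C6 and C7 to that oxygen, and these four carbons make up the diene. The partner in each member is an alkene with the double bond C4-C9, where C9 is a bare methylene end and C4 carries one group. Two bonds form: C2-C4 and C7-C9. None of the drawn bonds breaks. C2-C5, C6-C7 and C4-C9 each drop to a single bond, and C5-C6 rises to a double bond. The one change lies on C4, an atom that gains a bond. In the cyclopropyl member, C4 carries a three-membered carbon ring, attached through one of its carbons. In the dimethylcarbamoyl member, C4 carries a carbonyl carbon that bears a nitrogen with two methyl groups. Each product is a bridged bicyclic lactone: C2 and C7 are the bridgeheads, linked by three two-atom bridges, namely C5-C6, C4-C9 and the lactone's carbonyl carbon and oxygen. The group stays on C4, next to bridgehead C2.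

One set of geometries, from the gas phase, serves both media; no lower barrier is named where the two lie within 1.0 kcal/mol; every barrier below is an electronic energy at B3LYP-D3(BJ)/def2-SVP; either member's barrier starts from the separated molecules.

The cyclopropyl member's barrier stands at 16.4 kcal/mol and the dimethylcarbamoyl member's at 9.5 kcal/mol in the gas phase, a gap of 6.9 kcal/mol with the dimethylcarbamoyl member as the lower.

In a conductor-like polarizable continuum model of toluene the calculation gives 16.5 kcal/mol for the cyclopropyl member and 10.3 kcal/mol for the dimethylcarbamoyl member, a gap of 6.2 kcal/mol with the dimethylcarbamoyl member as the lower.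

The cyclopropyl member's barrier moves by +0.1 kcal/mol from the gas phase to the conductor-like model of toluene, the dimethylcarbamoyl member's by +0.8 kcal/mol; taken as the dimethylcarbamoyl member's barrier less the cyclopropyl member's, the gap is -6.9 kcal/mol in the gas phase and -6.2 kcal/mol in the conductor-like model of toluene, a move of 0.7 kcal/mol.

Across 178 counted pairs of 125 reactions in this class, barriers move by 0.3 kcal/mol in the median, gaps by 0.3 kcal/mol, each taken without its sign; in eight of ten pairs the gap moves by 0.6 kcal/mol at most; the order that is called in the gas phase, in 128 pairs, stands in the conductor-like model of toluene in 120, is turned round in none and is too close to call in 8; this pair is among those counted.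

With a further pair of the class in view, the gap in the conductor-like model of toluene is usually found within 0.6 kcal/mol of the gap in the gas phase; the barriers themselves move no further in this class: 0.3 kcal/mol in the median against 0.3 kcal/mol; what is counted is how the change of medium carries through a pair, not the error of the continuum model.

With 0.7 kcal/mol, the move of this pair's gap lies beyond the 0.6 kcal/mol that eight of ten keep; and the order stands: the lower barrier is the dimethylcarbamoyl member's in the gas phase and in the conductor-like model of toluene.

How often such an estimate holds was counted on some computed cases of the class; for further cases it may hold less often.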